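Which bonds change in the step `Cl[C:4]([CH:5]=[CH2:3])=[CH2:6].C1CC1[CH:1]=[O:9]>>Cl[C:4]1=[CH:5][CH2:3][O:9][C@@H:1](C2CC2)[CH2:6]1`, and what barrier does the calculation find for it?

As drawn, from left to right, this step is a hetero-Diels-Alder reaction of a diene with a heterodienophile.

Two bonds have to be made, C6-C1 and C3-O9, and no pair of bonded atoms comes apart. The diene is chloroprene: C6 and C3 are its two methylene ends, C5 bears one hydrogen, and C4 bears the chlorine. The heterodienophile is cyclopropanecarbaldehyde, whose carbonyl carbon C1 bears one hydrogen and the cyclopropyl group and is double-bonded to O9. C6-C4 drops to a single bond, C5-C3 drops to a single bond, and C1-O9 drops to a single bond. C4-C5 rises to a double bond. At the saddle point the reacting atoms form a ring of six atoms in the endo arrangement, the reference group being the cyclopropyl group. The product holds a new six-membered ring with O9 as its oxygen. C1 is now a stereocentre bearing O9, C6, hydrogen and the cyclopropyl group, and C4 carries its chlorine on the double bond of the ring.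

The two barriers are taken from the separated molecules; one level serves throughout, B3LYP-D3(BJ)/def2-SVP in the gas phase, for geometries and harmonic frequencies too; in this class two molecules meet at the saddle point. Vibrations keep half a quantum each even at absolute zero: the zero-point energy; its change on the way to the saddle point goes into the barrier. The electronic barrier of this step, 22.3 kcal/mol, becomes 24.0 kcal/mol with zero-point energy: the correction amounts to +1.7 kcal/mol. Four in five of 630 counted steps of the class show a correction from +1.4 kcal/mol to +2.5 kcal/mol, median +2.0 kcal/mol; this step's correction lies inside that range. With only the electronic barrier of a further step in hand: add 2.0 kcal/mol, keep 0.6 kcal/mol as margin; at least four of five counted steps lay inside. Tried on this step: 22.3 kcal/mol and 2.0 kcal/mol add up to 24.3 kcal/mol; the calculation gives 24.0 kcal/mol: 0.3 kcal/mol off, inside the margin.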